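`C[BH-:9](C)[N+:4](c1cccc(Cl)c1)=[CH2:7]>>C[B:9](C)[N:4](c1cccc(Cl)c1)[CH3:7]`

`C[BH-:9](C)[N+:4](c1ccoc1)=[CH2:7]>>C[B:9](C)[N:4](c1ccoc1)[CH3:7]`

As drawn, from left to right, either reaction is a hydride shift from boron to carbon in the Lewis adduct of a borane and an imine.

The single change between the two structures is the group on N4: a 3-chlorophenyl ring in the 3-chlorophenyl member, a 3-furyl ring in the 3-furyl member. The chlorinated ring is all carbon, with chlorine meta to the carbon bonded to N4; the furyl ring holds an oxygen and is bonded to N4 through a carbon beta to that oxygen. The rest of the two reactants is drawn alike. N4 bears a formal positive charge and three substituents: the ring, the methylene carbon C7, joined to it by a double bond, and B9. B9 bears a formal negative charge, two methyl groups and the hydrogen H9. In both reactions H9-C7 forms and B9-H9 breaks, and C7-N4 drops to a single bond. The varied ring is attached directly to N4, the nitrogen end of C7-N4, and is separated from C7 and from B9 by N4 alone; no atom of the ring takes part in a drawn bond change. Each product is a neutral molecule in which N4 carries a methyl group built from C7 and the former H9, the unchanged ring, and B9, now three-coordinate with its two methyl groups.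

The level and the medium stay the same throughout: B3LYP-D3(BJ)/def2-SVP, in the gas phase; both kinds of energy rest on the geometries computed at B3LYP-D3(BJ)/def2-SVP, and the harmonic frequencies are computed there too; two barriers that lie 1.0 kcal/mol or less apart count as too close to call; the two barriers have one kind of zero: the reactant at its lowest located minimum; a free energy here means 298.15 K and an ideal gas at 1 atm for every molecule.

In electronic energy the calculation gives 24.6 kcal/mol for the 3-chlorophenyl member and 25.6 kcal/mol for the 3-furyl member; with 1.0 kcal/mol between the two, the barriers are too close to call.

The 3-chlorophenyl member comes to a barrier of 22.5 kcal/mol in free energy, the 3-furyl member to one of 24.0 kcal/mol; the 3-chlorophenyl member's is the lower by 1.5 kcal/mol.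

The barriers move by -2.1 kcal/mol for the 3-chlorophenyl member and by -1.6 kcal/mol for the 3-furyl member between electronic energy and free energy; the gap between the two, counted as the 3-furyl member's barrier less the 3-chlorophenyl member's, changes from +1.0 kcal/mol to +1.5 kcal/mol, by 0.5 kcal/mol.

Across 115 counted pairs of 80 reactions in this class, the same change of the kind of energy moves a barrier by 0.7 kcal/mol in the median and a pair's gap by 0.6 kcal/mol, sizes without sign; eight of ten gaps move by 1.3 kcal/mol or less; 75 of the pairs have a gap that is called in electronic energy: in free energy the order is kept in 66 of these, turned round in none and too close to call in 9; this pair is one of those counted.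

When a further pair of the class is taken up, the gap in electronic energy stands for the gap in free energy, give or take 1.3 kcal/mol in eight cases of ten; against a gap's 0.6 kcal/mol, a barrier's own median move is 0.7 kcal/mol: more, but not twice as much; what is counted is how the change of the kind of energy carries through a pair, not the error of the harmonic treatment.

The gap of this pair moves by 0.5 kcal/mol, which lies within the 1.3 kcal/mol of eight in ten; too close to call in electronic energy, the pair's order is called in free energy: the 3-chlorophenyl member has the lower barrier.

How often such an estimate holds was counted on some computed cases of the class; for further cases it may hold less often.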